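Groups on the reacting atoms, read off `O=[N+]([O-])c1ccc([C:6]#[N+:7][N-:8][C:4](c2ccccc2)=[O:5])cc1>>O=[N+]([O-])c1ccc(-[c:6]2[o:5][c:4](-c3ccccc3)[n:8][n:7]2)cc1`: C6 carries an aryl ring with a nitro group para to it, and C4 carries a plain phenyl group. C6 is the carbon end of a carbon-nitrogen triple bond to N7, and N7 bears a formal plus charge. N8 bears a formal minus charge and has single bonds to N7 on one side and to C4 on the other. C4 is a carbonyl carbon with O5 as its oxygen. So the part of the reactant that matters is an open chain of five atoms: C6, N7, N8, C4, O5.

Now compare the two sides atom by atom. The reactant has two rings, both six-membered. The product has a third ring, five-membered, running O5, C4, N8, N7, C6 and back to O5. The two ends of the chain have to meet, and that takes one new bond: C6-O5 forms. Nothing breaks. The nitrogen-nitrogen bond stays, and so do the bonds that tie C6 and C4 to their six-membered rings. The rest is a reshuffling of electron pairs along the chain. In arrow terms, the lone pair on N8 moves in toward C4, the carbonyl pair moves out onto O5, a lone pair of O5 reaches C6, and a pair of the triple bond moves onto N7. In the product as drawn, N7 and N8 carry no formal charge, and the molecule is neutral on both sides.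

How high is the barrier for this closure?

Each number in a solvent rests on single points at the gas-phase geometries, in electronic energy at B3LYP-D3(BJ)/def2-SVP, and is set against the gas phase; the barrier is counted from the minimum at the reactant end of the path; up to 0.5 kcal/mol counts as about the same.

For the closure of O5 onto C6 the calculation finds a barrier of 6.1 kcal/mol in the gas phase.

The saddle point in question lies between the open chain and the ring of the product.

In acetonitrile the conductor-like model raises the barrier by 1.7 kcal/mol and SMD raises it by 2.0 kcal/mol.

In toluene the conductor-like model raises the barrier by 0.9 kcal/mol and SMD raises it by 1.5 kcal/mol.

In the conductor-like model the barrier comes out 0.8 kcal/mol higher in acetonitrile than in toluene.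

The atoms that carry the change all belong to the chain, and the two six-membered rings and the nitro group stand outside it.

Charges are IAO charges.

The labelled atoms are C6, the carbon bearing the nitro-substituted ring, N7 and N8, the two nitrogens, C4, the carbon bearing the phenyl group, and O5, the carbonyl oxygen; at them C6-O5 forms, C4-O5 drops to a single bond, N8-C4 rises to a double bond and C6-N7 drops to a double bond.

At the transition state the labelled atoms bear about as much charge, signs aside, as at the reactant end of the path.

Take 100 steps computed alike whose labelled atoms bear about as much charge, signs aside, at the transition state: acetonitrile in the conductor-like model lowers the barrier in 46 of them, leaves it about the same in 36 and raises it in 18; this step is among the 18 with the higher barrier; in SMD acetonitrile raises this step's barrier.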